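The forecaster reasoned that this step should be a single pericyclic event around one loop of six atoms. Look at `[OH:6][C@@H:3]1[CH2:4][N:2]=[CH:9]OC1` yourself and follow that loop. The hydroxyl hydrogen H6 sits on O6, O6 sits on C3, C3 is joined to C4, C4 to N2, and N2 is doubly bonded to C9. What has to happen to reach `[CH2:4]=[N:2][CH2:9]OC[CH:3]=[O:6]`? C9-H6 forms, O6-H6 breaks and C3-C4 breaks, which opens the ring. O6-C3 rises to a double bond, N2-C4 rises to a double bond, and C9-N2 drops to a single bond.

How high would the climb be? The forecaster argued that the oxygen-hydrogen bond is strong and that the carbonyl forming at C3 should pay for it. It reasoned that C9 should accept the hydrogen well enough, flanked by oxygen and nitrogen. The forecaster judged that the carbon-carbon bond is ordinary and unactivated. It thought that opening the ring would release next to nothing and that the open chain should lie near the reactant in energy. The barrier it guessed was the one it thought typical of alcohols fragmenting in this way.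

And the geometry? The forecaster expected the carbon-carbon bond to be stretched yet still holding. It pictured the hydrogen roughly midway between oxygen and carbon. The forecaster concluded that a hydrogen in that position, in a step expected to be close to thermoneutral, should give a central transition state.

Now to the calculation, geometry to begin with. The ring starts with a C3-C4 distance of 1.53 Å at the reactant end of the path and an O6-H6 distance of 0.97 Å. At the saddle point the calculation gives C9-H6 at 1.44 Å and O6-H6 at 1.20 Å and C3-C4 at 2.39 Å at the transition state. How far has each bond gone? A word on the measure: charges are IAO charges and bond orders are Wiberg bond orders in the IAO basis, at B3LYP-D3(BJ)/def2-SVP. By that measure C3-C4 has made 68% of its change in bond order at the transition state, while C9-H6 has made 39% of its change in bond order and O6-H6 has made 45% of its change in bond order. Across the set, on average the three forming and breaking bonds stand at 51% of their change in bond order. What moves in the mode that crosses the saddle? The calculation finds a single imaginary frequency of 1535i cm-1, and of the stretching of the three forming and breaking bonds in the imaginary mode, C9-H6 makes up 51%.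

You now need energies, and a convention for them: barriers are counted from the minimum at the reactant end of the path; unless something else is named they are given in electronic energy, in the gas phase, at M06-2X/def2-TZVP//B3LYP-D3(BJ)/def2-SVP. The calculation gives a 73.2 kcal/mol barrier in electronic energy above the minimum at the reactant end of the path at M06-2X/def2-TZVP//B3LYP-D3(BJ)/def2-SVP in the gas phase. For the step as a whole it gives a reaction energy of 24.7 kcal/mol in electronic energy between the minima at the two ends of the path at M06-2X/def2-TZVP//B3LYP-D3(BJ)/def2-SVP in the gas phase. At this level the step is more uphill than the nearly thermoneutral one the forecaster expected.

Go through the guesses one at a time. On where the saddle point lies, the blind forecast that the transition state would be central holds: the transition state is central. On the new bond to hydrogen, the blind forecast of 1.35 Å for C9-H6 at the transition state came out 0.09 Å too short, which counts as a hit. On the ring bond that opens, the forecast of 2.05 Å for C3-C4 came out 0.34 Å too short. On the energy, the blind forecast of 40.0 kcal/mol for the barrier in electronic energy above the minimum at the reactant end of the path at M06-2X/def2-TZVP//B3LYP-D3(BJ)/def2-SVP in the gas phase came out 33.2 kcal/mol too low.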